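Between which labelled atoms do bonds have to be broken and made in `N#C[C@@H:4]1[C:5](=O)[CH:8]=[C:3]1Oc1ccccc1>>N#C/[CH:4]=[C:3](/Oc1ccccc1)[CH:8]=[C:5]=O`?

The step drawn here, read from left to right, is an electrocyclic ring opening of a cyclobutenone to a vinylketene.

C5-C4 has to break. The new bonds on the product side are second bonds between atoms that are already joined: C5-C8 rises to a double bond, and C3-C4 rises to a double bond. C8-C3 drops to a single bond, and the ring double bond of the reactant is gone.

On the left stands a four-membered carbon ring made of C3, C4, C5 and C8, with a ketone at C5 and a ring double bond conjugated with it. On the right stands an open chain running C4, C3, C8, C5, and C5 is now the central carbon of a ketene, with its oxygen at the end of the chain.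

C4 carries the cyano group and one hydrogen, and it is drawn as a stereocentre with one configuration in the reactant; in the product it is a doubly bonded carbon. C3 carries the phenoxy group through its oxygen, and C8 carries one hydrogen. Across the new double bond C3-C4, the cyano group and the phenoxy group are drawn trans, which places the cyano group cis to C8.

The class is one in which one molecule becomes another; both reaction energies are taken between the minima at the two ends of the path, the reactant side's energy being taken off the product side's; everything here is at B3LYP-D3(BJ)/def2-SVP in the gas phase, the geometries and harmonic frequencies too; each species counts as an ideal gas at 1 atm, 298.15 K. This step's reaction energy: -6.2 kcal/mol in electronic energy, -7.9 kcal/mol in free energy; the correction is -1.7 kcal/mol. By itself the entropy term is -1.0 kcal/mol: no molecule is gained or lost, so little free motion is traded for vibration or back; beside the entropy term stands -0.7 kcal/mol of zero-point energy and thermal enthalpy. Over all 550 computed steps in which one molecule becomes another, whatever their class, none larger than 23 non-hydrogen atoms, the corrections centre on a median of +0.7 kcal/mol, with four in five between -1.8 kcal/mol and +3.6 kcal/mol; so a step of no known class is estimated by its electronic reaction energy plus 0.7 kcal/mol, with 2.9 kcal/mol as the margin. Set apart as this class, 127 counted steps show a median correction of -1.6 kcal/mol, with -2.4 kcal/mol to -0.8 kcal/mol for four in five; this step lies inside that range. For a further step of the class: take 1.6 kcal/mol off its electronic reaction energy to obtain the one in free energy; margin 0.8 kcal/mol (how far that range reaches from its median); both margins are on the correction between the two kinds of energy, neither on the level's own error. On this step the coarser rule gives -5.5 kcal/mol against -7.9 kcal/mol computed: 2.4 kcal/mol apart, inside the coarser rule's margin of 2.9 kcal/mol. By the class's rule the estimate is -6.2 kcal/mol less 1.6 kcal/mol, or -7.8 kcal/mol: a gap of 0.1 kcal/mol to the computed -7.9 kcal/mol, inside that rule's margin of 0.8 kcal/mol; the nearer estimate is the class's.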